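`CO[C:3]([CH:9]=[CH2:4])=[CH2:5].COC(=O)[C:8](Cl)=[CH2:1]`

At the saddle point the reacting atoms C1, C4, C9, C3, C5 and C8 form a ring of six atoms, and every bond that changes lies in it. The diene `CO[C:3]([CH:9]=[CH2:4])=[CH2:5]` carries a methoxy group on C3 and is held s-cis; its ends are the methylene carbons C4 and C5. The alkene `COC(=O)[C:8](Cl)=[CH2:1]` bears a chlorine atom and a methyl ester group on C8, while C1 is a plain methylene end. C4-C1 forms and C5-C8 forms. C4-C9 drops to a single bond, C3-C5 drops to a single bond and C1-C8 drops to a single bond, while C9-C3 rises to a double bond. The product `COC(=O)[C@:8]1(Cl)[CH2:5][C:3](OC)=[CH:9][CH2:4][CH2:1]1` is a cyclohexene in which C8 holds chlorine, the ester group and two ring carbons. The approach is endo.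

The saddle point and the minima on both sides were optimised at B3LYP-D3(BJ)/def2-SVP in the gas phase; every other level enters as a single point on those geometries. How high is the barrier at the geometry's own level, and what does each of the other levels make of the same step? A convention is needed before any energy is named: unless something else is named, an energy here is an electronic energy at B3LYP-D3(BJ)/def2-SVP in the gas phase, and a barrier is counted from the separated molecules.

For the climb to the saddle point the calculation finds a barrier in electronic energy above the separated molecules at B3LYP-D3(BJ)/def2-SVP in the gas phase that comes to 10.5 kcal/mol. With the same functional name and the next basis set, the single points yield a barrier in electronic energy above the separated molecules at B3LYP-D3(BJ)/def2-TZVP//B3LYP-D3(BJ)/def2-SVP in the gas phase that comes to 15.5 kcal/mol. The next family of levels begins with a barrier in electronic energy above the separated molecules at M06-2X/6-31G(d)//B3LYP-D3(BJ)/def2-SVP in the gas phase that comes to 14.0 kcal/mol. Then comes a barrier in electronic energy above the separated molecules at M06-2X/6-311+G(d,p)//B3LYP-D3(BJ)/def2-SVP in the gas phase that comes to 16.0 kcal/mol. Its third member has a barrier in electronic energy above the separated molecules at M06-2X/def2-TZVP//B3LYP-D3(BJ)/def2-SVP in the gas phase that comes to 18.2 kcal/mol. The remaining level supplies a barrier in electronic energy above the separated molecules at ωB97X-D/def2-SVP//B3LYP-D3(BJ)/def2-SVP in the gas phase that comes to 16.0 kcal/mol.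

How does the energy of the ring closure itself come out? At the geometry's own level the cyclohexene stands at a reaction energy in electronic energy between the separate, relaxed molecules of the two sides at B3LYP-D3(BJ)/def2-SVP in the gas phase that comes to -49.4 kcal/mol. The computed counterpart is a reaction energy in electronic energy between the separate, relaxed molecules of the two sides at B3LYP-D3(BJ)/def2-TZVP//B3LYP-D3(BJ)/def2-SVP in the gas phase that comes to -41.1 kcal/mol. For a further level there is a reaction energy in electronic energy between the separate, relaxed molecules of the two sides at M06-2X/6-311+G(d,p)//B3LYP-D3(BJ)/def2-SVP in the gas phase that comes to -50.3 kcal/mol.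

What remains is the distance of each barrier from that of the geometry's own level, in the same order of levels. Set against B3LYP-D3(BJ)/def2-SVP, B3LYP-D3(BJ)/def2-TZVP//B3LYP-D3(BJ)/def2-SVP raises the barrier, counted from the separated molecules, by 5.0 kcal/mol, both in electronic energy in the gas phase. Set against B3LYP-D3(BJ)/def2-SVP, M06-2X/6-31G(d)//B3LYP-D3(BJ)/def2-SVP raises the barrier, counted from the separated molecules, by 3.5 kcal/mol, both in electronic energy in the gas phase. Set against B3LYP-D3(BJ)/def2-SVP, M06-2X/6-311+G(d,p)//B3LYP-D3(BJ)/def2-SVP raises the barrier, counted from the separated molecules, by 5.5 kcal/mol, both in electronic energy in the gas phase. Set against B3LYP-D3(BJ)/def2-SVP, M06-2X/def2-TZVP//B3LYP-D3(BJ)/def2-SVP raises the barrier, counted from the separated molecules, by 7.7 kcal/mol, both in electronic energy in the gas phase. Set against B3LYP-D3(BJ)/def2-SVP, ωB97X-D/def2-SVP//B3LYP-D3(BJ)/def2-SVP raises the barrier, counted from the separated molecules, by 5.5 kcal/mol, both in electronic energy in the gas phase.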